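`COC(=O)C[N+:5](=[CH2:6])[O-:2].CC/[CH:4]=[CH:7]/C=O`

Let us start with the bonds. C6-C7 forms and O2-C4 forms; those are the two new bonds, and they join the two molecules into one ring. On the left of the board we have `COC(=O)C[N+:5](=[CH2:6])[O-:2]`, where N5 carries the positive formal charge, O2 the negative one, and C6 is a methylene end doubly bonded to N5. On the right we have `CC/[CH:4]=[CH:7]/C=O`, with the aldehyde group on C7 and the ethyl group on C4. The product is `CC[C@@H:4]1[O:2][N:5](CC(=O)OC)[CH2:6][C@H:7]1C=O`, a ring of five members as drawn, running C4, O2, N5, C6, C7. In the drawing C6-N5 drops to a single bond, and C7-C4 drops to a single bond. The reacting atoms close a ring of five atoms at the transition state, and the arrangement we follow is the endo one, with the enal s-trans.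

What do we want to know? Where along the path does the transition state lie? How high is it? Where does each of the two new bonds reach the midpoint of its change? And where do the atoms stand at the two ends of the stretch?

Two conventions, so that the numbers mean something: by bond order is meant the Wiberg bond order in the IAO basis, by charge the IAO charge; and energies are given in electronic energy at B3LYP-D3(BJ)/def2-SVP in the gas phase, unless something else is named, and a barrier is counted from the complex of the two partners.

We begin at the reactant end and look at the two gaps, carbon to carbon and oxygen to carbon. In the calculation, at 1% of the stretch of the path in which the bonds change the electronic energy at B3LYP-D3(BJ)/def2-SVP in the gas phase is 1.9 kcal/mol above the complex of the two partners, with C6-C7 at 2.93 Å (bond order 0.03), O2-C4 at 2.55 Å (0.07).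

Now we walk on and ask for the top. On this path the transition state lies at 55% of the stretch of the path in which the bonds change. In terms of the bonds themselves, judged by how far the bond changes have come, the transition state is central. The height at that top comes out as a barrier of 11.3 kcal/mol in electronic energy above the complex of the two partners at B3LYP-D3(BJ)/def2-SVP in the gas phase. A single-point energy on the same geometries gives a barrier of 14.2 kcal/mol in electronic energy above the complex of the two partners at ωB97M-V/def2-TZVP//B3LYP-D3(BJ)/def2-SVP in the gas phase.

Next, the two new bonds one at a time. How far along must we go to find each of them midway? For the carbon-carbon contact, C6-C7 reaches half of its change at 65% of the stretch of the path in which the bonds change. For the oxygen-carbon contact, O2-C4 reaches half of its change at 59% of that stretch. As for the overall profile, the path has a single stage.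

What remains is the product end. There we look at the same two distances again, now inside the closed ring, and at the energy relative to where we started. The computed path ends like this on the board: at 100% of the stretch of the path in which the bonds change the electronic energy at B3LYP-D3(BJ)/def2-SVP in the gas phase is 15.5 kcal/mol below the complex of the two partners, with C6-C7 at 1.63 Å (bond order 0.91), O2-C4 at 1.49 Å (0.89).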